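Notes to self: the bonds to make and break can be read from `[CH:5]#[N+:8][CH2-:7].CN(C)/[CH:3]=[CH:4]/C#N>>CN(C)[C@H:3]1[CH:5]=[N:8][CH2:7][C@@H:4]1C#N`. The step drawn here, read from left to right, is a 1,3-dipolar cycloaddition of a nitrile ylide to an alkene.

Two bonds form, C5-C3 and C7-C4, and both are carbon-carbon bonds. The list of bonds that break is empty: C3-C4 drops to a single bond, and that is the whole change at the alkene. The carbon-nitrogen triple bond of the ylide is drawn as a double bond in the product.

Now the pieces. The nitrile ylide `[CH:5]#[N+:8][CH2-:7]` is a chain of three heavy atoms. C5 bears one hydrogen and is triply bonded to N8. N8 carries the formal plus charge and has a single bond to C7. C7 is a methylene end and carries the formal minus charge. The alkene `CN(C)/[CH:3]=[CH:4]/C#N` has one hydrogen on each of C3 and C4. C3 also bears the dimethylamino group and C4 the cyano group, and the two groups are drawn trans across the double bond.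

Read the connections carefully: the hydrogen-bearing end of the ylide, C5, joins the amine-bearing carbon C3, and the methylene end, C7, joins the cyano-bearing carbon C4.

New in the product is a five-membered ring of C3, C5, N8, C7 and C4, with both formal charges gone. C5 now has a double bond to N8 within the ring, and N8 bears no hydrogen. C3 and C4 are drawn as stereocentres. No atom leaves, and no hydrogen changes place.

Gas phase, electronic energies, barriers from the separated molecules; the geometries come from B3LYP-D3(BJ)/def2-SVP. 8.2 kcal/mol at M06-2X/def2-TZVP, 7.6 kcal/mol at ωB97M-V/def2-TZVP: this step's barrier moves by -0.6 kcal/mol between the two. That move has a median of -0.2 kcal/mol in its class (102 steps computed alike) and runs from -0.5 kcal/mol to +0.1 kcal/mol in eight of ten: this step lies under the lower end of that span. A small median move, -0.2 kcal/mol: on a next step of this class computed alike allow for 0.3 kcal/mol around the barrier at M06-2X/def2-TZVP with the median added: so near the sum came to the barrier at ωB97M-V/def2-TZVP in eight of ten or more of these steps. Held against this step: the sum, 8.0 kcal/mol, lies 0.4 kcal/mol from the barrier at ωB97M-V/def2-TZVP, 7.6 kcal/mol: outside the allowance.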